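In `F/[CH:3]=[CH:4]/COC/[CH:7]=[CH:9]/[CH:5]=[CH2:1]>>F[C@@H:3]1[CH2:1][CH:5]=[CH:9][C@H:7]2COC[C@H:4]21`, fluorine sits on C3, which also bears one hydrogen. Its double-bond partner C4 bears one hydrogen and a methylene group. That methylene group is bonded to an ether oxygen, and the other neighbour of the oxygen, a second methylene group, is bonded to C7. The step drawn here, read from left to right, is an intramolecular Diels-Alder reaction. The reactant is a single open chain with two unsaturated parts. One is the fluorinated double bond C3-C4. The other is a conjugated diene, made up of the double bond C9-C7, the single bond C5-C9 and the double bond C1-C5. C1 is a methylene end with two hydrogens and no other group. C5 and C9 each bear one hydrogen, and C7 bears one hydrogen and the tether. Three atoms link C4 to C7: carbon, oxygen, carbon. Two bonds form, C1-C3 and C7-C4, each between an end of the diene and a carbon of the fluorinated double bond. C3-C4 drops to a single bond, as do C1-C5 and C9-C7, while C5-C9 rises to a double bond. The product has two new rings that share the new bond C7-C4. One is a six-membered carbocycle holding the double bond C5-C9. The other is a five-membered ring holding the ether oxygen. In the product, C3 bears fluorine, hydrogen, C1 and C4, and C1 is a ring methylene group. C3, C4 and C7 are stereocentres as drawn. On geometries from B3LYP-D3(BJ)/def2-SVP throughout: electronic energies in the gas phase, with barriers from the reactant at its lowest located minimum. From B3LYP-D3(BJ)/def2-SVP to B3LYP-D3(BJ)/def2-TZVP this step's barrier goes from 24.8 kcal/mol to 27.6 kcal/mol: by +2.8 kcal/mol. Of its class 329 steps are computed alike: for them that move has a median of +2.9 kcal/mol, and eight of ten lie between +1.6 kcal/mol and +4.2 kcal/mol: this step lies inside that span. What to allow for on a next step of this class computed alike: 1.3 kcal/mol around the barrier at B3LYP-D3(BJ)/def2-SVP with the class's median added, as in eight of ten or more of these steps. For this step the sum is 27.7 kcal/mol and the barrier at B3LYP-D3(BJ)/def2-TZVP 27.6 kcal/mol: 0.1 kcal/mol apart, within the allowance.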